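Let us start with what the forecaster has on the board and what it lacks. It has the drawn reactant, `FC(F)(F)O[C:2]([CH2:7][CH2:6][CH:9]=[CH2:5])=[CH2:1]`, the drawn product, `FC(F)(F)O[C:2](=[CH2:7])[CH2:1][CH2:5][CH:9]=[CH2:6]`, and the list of bonds that change. It has no energy, no distance and no bond order from any calculation.

We can read the same drawing ourselves. C2 carries the trifluoromethoxy group and is doubly bonded to C1. From C2 the chain runs through C7 and C6 to C9, and C9 is doubly bonded to C5. In the reaction C5-C1 forms and C6-C7 breaks. C2-C1 drops to a single bond and C5-C9 drops to a single bond. C7-C2 rises to a double bond and C9-C6 rises to a double bond. The six reacting atoms make a ring of six at the transition state, in the chair shape. If we strip the labels, reactant and product are the same molecule, `C=CCCC(=C)OC(F)(F)F`.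

Now the forecast. The forecaster reasoned that a product identical to the reactant should put the transition state at the midpoint of the path, with the two partial bonds equal in length. It reasoned that the oxygen on C2 would feed electrons into the six-electron array and pull the saddle point toward a more bonded form. The forecaster expected this to contract both partial bonds and to take something off the barrier of the unsubstituted diene. It thought that the trifluoromethyl group would blunt the oxygen, so the effect should stay small in its view. The forecaster argued that the four unsubstituted terminal carbons would leave the chair regular.

We turn to the optimised saddle point, and we begin with geometry. It carries a single imaginary frequency of 569i cm-1. For the new bond the structure has C5-C1 measuring 2.04 Å at the transition state, against C5-C1 measuring 1.54 Å at the product end of the path. On that distance, the blind forecast of 1.92 Å for C5-C1 at the transition state came out 0.12 Å too short, which counts as a hit. The bond that opens starts as C6-C7 measuring 1.55 Å at the reactant end of the path, and the saddle point shows C6-C7 measuring 2.03 Å at the transition state. The forecast of 1.92 Å for C6-C7 came out 0.11 Å too short, which counts as a hit.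

How far along are the bonds electronically? A word on definitions: charges are IAO charges and bond orders are Wiberg bond orders in the IAO basis, at B3LYP-D3(BJ)/def2-SVP. We find C5-C1 with a bond order of 0.50 at the transition state and C6-C7 with a bond order of 0.50. In the half that bears the trifluoromethoxy group the analysis gives C7-C2 with a bond order of 1.39 and C2-C1 with a bond order of 1.39. In the other half there are C9-C6 with a bond order of 1.43 and C5-C9 with a bond order of 1.43. As a measure of progress, the two forming and breaking bonds have made 50% of their change in bond order on average, and the same analysis yields a synchronicity of 0.98 at the transition state. Regarding the course of events, along the path the bonds change in one stage. Where the saddle point lies on the path is the next question: the blind forecast that the transition state would be central holds: the saddle point is central.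

Only the energies remain. Our convention: energies are given in free energy (harmonic, 1 M) at M06-2X/def2-TZVP//B3LYP-D3(BJ)/def2-SVP in the gas phase, unless something else is named, and a barrier is counted from the minimum at the reactant end of the path. Between the ends of the path we get a reaction energy of -1.1 kcal/mol in free energy (harmonic, 1 M) between the minima at the two ends of the path at M06-2X/def2-TZVP//B3LYP-D3(BJ)/def2-SVP in the gas phase. The climb to the chair comes out as a barrier of 35.1 kcal/mol in free energy (harmonic, 1 M) above the minimum at the reactant end of the path at M06-2X/def2-TZVP//B3LYP-D3(BJ)/def2-SVP in the gas phase. For this height, the blind forecast of 31.0 kcal/mol for the barrier in free energy (harmonic, 1 M) above the minimum at the reactant end of the path at M06-2X/def2-TZVP//B3LYP-D3(BJ)/def2-SVP in the gas phase came out 4.1 kcal/mol too low.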